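On the left of `CC[C:5](=O)[O:1]/[CH:2]=[N:9]/c1cccc(C#N)c1>>CC[C:5](=O)[N:9](c1cccc(C#N)c1)[CH:2]=[O:1]`, C5 is a carbonyl carbon carrying an ethyl group, and it is tied through O1 to C2. C2 carries one hydrogen and a double bond to N9, and N9 carries a benzene ring with a cyano group on it.

The step drawn here, read from left to right, is a Mumm rearrangement.

Reading across the arrow, N9-C5 forms and O1-C5 breaks, so the acyl group ends up on nitrogen. In the same step C2-O1 rises to a double bond and C2-N9 drops to a single bond, and the product has a formyl group on N9 as well.

As someone who makes molecules, I have three questions. How high is the climb to the transition state? What does the whole step come to in energy? And how much do those two figures depend on the level used?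

The saddle point and the minima on both sides were optimised at B3LYP-D3(BJ)/def2-SVP, and every other level here is a single point on those structures. Here the level is B3LYP-D3(BJ)/def2-SVP in the gas phase, energies are told in electronic energy and a barrier is measured from the reactant at its lowest located minimum, save where something else is named. The starting figure for the climb is a barrier of 22.1 kcal/mol in electronic energy above the reactant at its lowest located minimum at B3LYP-D3(BJ)/def2-SVP in the gas phase. The whole step comes out with a reaction energy of -12.4 kcal/mol in electronic energy between the reactant and the product, each at its lowest located minimum at B3LYP-D3(BJ)/def2-SVP in the gas phase.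

Now the other levels, one at a time. The first keeps the basis set of the geometry's own level, and the calculation gives it a barrier of 25.0 kcal/mol in electronic energy above the reactant at its lowest located minimum at B3LYP/def2-SVP//B3LYP-D3(BJ)/def2-SVP in the gas phase. In electronic energy in the gas phase, the change from B3LYP-D3(BJ)/def2-SVP to B3LYP/def2-SVP//B3LYP-D3(BJ)/def2-SVP raises the barrier, counted from the reactant at its lowest located minimum, by 2.9 kcal/mol. For the whole step it has a reaction energy of -8.6 kcal/mol in electronic energy between the reactant and the product, each at its lowest located minimum at B3LYP/def2-SVP//B3LYP-D3(BJ)/def2-SVP in the gas phase.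

Then comes a change of basis set alone, and the next single point yields a barrier of 21.7 kcal/mol in electronic energy above the reactant at its lowest located minimum at B3LYP-D3(BJ)/6-31G(d)//B3LYP-D3(BJ)/def2-SVP in the gas phase. In electronic energy in the gas phase, the change from B3LYP-D3(BJ)/def2-SVP to B3LYP-D3(BJ)/6-31G(d)//B3LYP-D3(BJ)/def2-SVP moves the barrier, counted from the reactant at its lowest located minimum, by 0.4 kcal/mol: the two values count as about the same. The whole step is put at a reaction energy of -11.1 kcal/mol in electronic energy between the reactant and the product, each at its lowest located minimum at B3LYP-D3(BJ)/6-31G(d)//B3LYP-D3(BJ)/def2-SVP in the gas phase.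

Staying on that basis set, a different functional gives a barrier of 27.8 kcal/mol in electronic energy above the reactant at its lowest located minimum at M06-2X/6-31G(d)//B3LYP-D3(BJ)/def2-SVP in the gas phase. In electronic energy in the gas phase, the change from B3LYP-D3(BJ)/def2-SVP to M06-2X/6-31G(d)//B3LYP-D3(BJ)/def2-SVP raises the barrier, counted from the reactant at its lowest located minimum, by 5.7 kcal/mol. The matching figure for the whole step is a reaction energy of -9.6 kcal/mol in electronic energy between the reactant and the product, each at its lowest located minimum at M06-2X/6-31G(d)//B3LYP-D3(BJ)/def2-SVP in the gas phase.

The last two levels share one basis set of their own. The first of them yields a barrier of 22.4 kcal/mol in electronic energy above the reactant at its lowest located minimum at PBE0-D3(BJ)/def2-TZVP//B3LYP-D3(BJ)/def2-SVP in the gas phase. In electronic energy in the gas phase, the change from B3LYP-D3(BJ)/def2-SVP to PBE0-D3(BJ)/def2-TZVP//B3LYP-D3(BJ)/def2-SVP moves the barrier, counted from the reactant at its lowest located minimum, by 0.3 kcal/mol: the two values count as about the same. Its figure for the whole step is a reaction energy of -10.5 kcal/mol in electronic energy between the reactant and the product, each at its lowest located minimum at PBE0-D3(BJ)/def2-TZVP//B3LYP-D3(BJ)/def2-SVP in the gas phase.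

The second of them yields a barrier of 24.7 kcal/mol in electronic energy above the reactant at its lowest located minimum at ωB97M-V/def2-TZVP//B3LYP-D3(BJ)/def2-SVP in the gas phase. In electronic energy in the gas phase, the change from B3LYP-D3(BJ)/def2-SVP to ωB97M-V/def2-TZVP//B3LYP-D3(BJ)/def2-SVP raises the barrier, counted from the reactant at its lowest located minimum, by 2.6 kcal/mol. The whole step there has a reaction energy of -10.6 kcal/mol in electronic energy between the reactant and the product, each at its lowest located minimum at ωB97M-V/def2-TZVP//B3LYP-D3(BJ)/def2-SVP in the gas phase.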